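The forecaster could see the structures, the bonds that change, the level and the medium. It could see no number of the calculation. I start from the same place. I write the step down: `CO[CH:3](OC)[B-:8](OC)(OC)[N:6](C)[Cl:5]>>CO[CH:3](OC)[N:6](C)[B:8](OC)OC.[Cl-:5]`. The step drawn here, read from left to right, is a shift of carbon from boron to nitrogen with loss of chloride.

Now I read the left side. C3 carries two methoxy groups and one hydrogen, and it is bonded to B8. B8 carries the formal negative charge and two methoxy groups of its own. B8 is also bonded to N6. N6 bears a methyl group and Cl5. On the right side, C3 sits on N6, B8 is neutral with its two methoxy groups, and Cl5 has left as chloride. So one bond forms, C3-N6, and two break, C3-B8 and N6-Cl5.

What would someone with only this drawing say? The forecaster reasoned that the chlorine would make N6 electrophilic. It reasoned that C3 would carry its electron pair along the boron-nitrogen bond to N6. The forecaster expected chloride to be a good leaving group and the product to be much more stable. The forecaster thought the methoxy groups on C3 would ease any positive character on the migrating carbon. It thought the methoxy groups on B8 would donate into the emptying boron orbital. The carbon should then migrate readily, so the forecaster guessed a barrier to match. At the transition state, C3-B8 should be stretched and unbroken, and C3-N6 should be still long. It guessed a length for each of the two bonds. The forecaster pictured both bonds partly formed and partly broken at once. It judged the transition state central.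

Now I leave the forecast and take the calculation one item at a time. Height comes first. Unless something else is named, barriers are counted from the reactant at its lowest located minimum and given in electronic energy, in a conductor-like polarizable continuum model of tetrahydrofuran, at ωB97M-V/def2-TZVP//B3LYP-D3(BJ)/ma-def2-SVP (with p functions on hydrogen); the geometries were optimised in that medium too. The step as a whole has a reaction energy that comes to -71.8 kcal/mol between the separate, relaxed molecules of the two sides, in electronic energy at ωB97M-V/def2-TZVP//B3LYP-D3(BJ)/ma-def2-SVP (with p functions on hydrogen) in a conductor-like polarizable continuum model of tetrahydrofuran. For the climb to the transition state, the calculation gives a 21.0 kcal/mol barrier above the reactant at its lowest located minimum, in electronic energy at ωB97M-V/def2-TZVP//B3LYP-D3(BJ)/ma-def2-SVP (with p functions on hydrogen) in a conductor-like polarizable continuum model of tetrahydrofuran. The blind forecast of 13.0 kcal/mol for the barrier in electronic energy above the reactant at its lowest located minimum at ωB97M-V/def2-TZVP//B3LYP-D3(BJ)/ma-def2-SVP (with p functions on hydrogen) in a conductor-like polarizable continuum model of tetrahydrofuran proved 8.0 kcal/mol too low.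

Now the geometry of that point. The transition state has a single imaginary frequency of 329i cm-1. I want to know which bond carries the motion. N6-Cl5 makes up 63% of the stretching of the three forming and breaking bonds in the imaginary mode.

I take the bond to boron next. The reactant has C3-B8 measuring 1.71 Å at the reactant end of the path. The optimised transition state has C3-B8 measuring 1.84 Å at the transition state. The forecast of 1.95 Å for C3-B8 proved 0.11 Å too long, which counts as a hit.

The new bond is my next question. The path ends with C3-N6 measuring 1.44 Å at the product end of the path. At the transition state I find C3-N6 measuring 2.53 Å at the transition state. The forecast of 2.15 Å for C3-N6 proved 0.38 Å too short.

That leaves the bond to chlorine. The reactant end has N6-Cl5 measuring 1.83 Å at the reactant end of the path, and the transition state has N6-Cl5 measuring 2.22 Å at the transition state.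

What about charge and bond order? By bond order is meant the Wiberg bond order in the IAO basis, by charge the IAO charge, at B3LYP-D3(BJ)/ma-def2-SVP (with p functions on hydrogen). I begin with chlorine. The path opens with Cl5 with a charge of -0.14 e at the reactant end of the path, and the transition state carries Cl5 with a charge of -0.52 e at the transition state. Then nitrogen: the same two points give N6 with a charge of -0.34 e at the reactant end of the path and N6 with a charge of -0.26 e at the transition state.

How far has each bond come? I begin with the new bond: C3-N6 has covered 11% of the way to its product bond order. The bond to boron comes next: C3-B8 has covered 24% of the way to its product bond order. The bond to chlorine remains: N6-Cl5 has covered 44% of the way to its product bond order. Now the whole path. Along the path the bonds change in one stage. Along the path N6-Cl5 changes before C3-N6. One figure remains. The three forming and breaking bonds have made 27% of their change in bond order on average at the transition state. The blind forecast that the transition state would be central does not hold: the saddle point is early.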